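`[CH:6]#[CH:3].FC(F)O[BH:7]OC(F)F`

Let us look at the board. C6 and C3 each carry one hydrogen and nothing else. B7 carries the hydrogen H7 and two difluoromethoxy groups, so an oxygen stands right next to the boron on either side.

Written out, the step is `[CH:6]#[CH:3].FC(F)O[BH:7]OC(F)F>>FC(F)O[B:7](OC(F)F)[CH:6]=[CH2:3]`.

The step drawn here, read from left to right, is a hydroboration of an alkyne by a free monomeric borane, boron and hydrogen adding to one side over four centres.

Reading the drawing, C6-B7 and C3-H7 are new bonds and B7-H7 is lost. C6-C3 is drawn triple on the left and double on the right.

Now, what could we say from the structures alone? The forecaster reasoned that oxygen lone pairs would donate into the empty orbital on boron and make it a weaker electrophile than a simple borane. It expected the difluoromethyl groups to blunt that donation. The forecaster judged this borane somewhat more reactive than one with ordinary alkoxy groups but still short of a bare borane. It expected acetylene to reach the four-centre arrangement easily and to be a reasonably good donor to boron. The forecaster judged the barrier from these points.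

For the other end of the step, the forecaster reasoned that a weak pi bond and a boron-hydrogen bond would be traded for a strong carbon-hydrogen bond and a carbon-boron bond. It expected some conjugation between the new double bond and the empty orbital on boron. It also expected the alkoxy groups to strengthen the boron-hydrogen bond and weaken the new boron-carbon bond. The forecaster judged the reaction energy from these points as well, and it expected the step to run downhill.

So how high is the saddle point, and what do we mean by high? We fix our convention: what follows is electronic energy at ωB97M-V/def2-TZVP on geometries from B3LYP-D3(BJ)/def2-SVP in the gas phase wherever nothing else is named, with each barrier counted from the separated molecules.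

The calculation gives a barrier of 21.4 kcal/mol in electronic energy above the separated molecules at ωB97M-V/def2-TZVP//B3LYP-D3(BJ)/def2-SVP in the gas phase.

As for the height of the climb, the blind forecast of 21.0 kcal/mol for the barrier in electronic energy above the separated molecules at ωB97M-V/def2-TZVP//B3LYP-D3(BJ)/def2-SVP in the gas phase was 0.4 kcal/mol too low, which counts as a hit.

Now we go through the kinds of energy. Next on the board comes a barrier of 22.0 kcal/mol in electronic energy with zero-point energy above the separated molecules at ωB97M-V/def2-TZVP//B3LYP-D3(BJ)/def2-SVP in the gas phase. Then we write a barrier of 21.0 kcal/mol in enthalpy above the separated molecules at ωB97M-V/def2-TZVP//B3LYP-D3(BJ)/def2-SVP in the gas phase. The next line is a barrier of 32.4 kcal/mol in free energy (harmonic, 1 atm) above the separated molecules at ωB97M-V/def2-TZVP//B3LYP-D3(BJ)/def2-SVP in the gas phase.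

The treatment of low modes after Grimme gives each vibration an entropy between that of a harmonic oscillator and that of a free rotor, the softer the vibration the closer to the rotor, while zero-point energy and enthalpy stay harmonic.

With that treatment we reach a barrier of 32.6 kcal/mol in free energy (low modes after Grimme, 1 atm) above the separated molecules at ωB97M-V/def2-TZVP//B3LYP-D3(BJ)/def2-SVP in the gas phase. Changing the standard state, we have a barrier of 30.5 kcal/mol in free energy (harmonic, 1 M) above the separated molecules at ωB97M-V/def2-TZVP//B3LYP-D3(BJ)/def2-SVP in the gas phase. Its partner on the board is a barrier of 30.7 kcal/mol in free energy (low modes after Grimme, 1 M) above the separated molecules at ωB97M-V/def2-TZVP//B3LYP-D3(BJ)/def2-SVP in the gas phase.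

Now the method changes. On the geometries optimised at B3LYP-D3(BJ)/def2-SVP, the saddle point's and those of the minima on both sides, the barrier in electronic energy above the separated molecules in the gas phase comes to 18.4 kcal/mol at B3LYP-D3(BJ)/def2-SVP, 22.0 kcal/mol at M06-2X/def2-TZVP, 21.1 kcal/mol at ωB97X-D/6-311+G(d,p), 22.7 kcal/mol at ωB97X-D/def2-TZVP and 21.4 kcal/mol at ωB97M-V/def2-TZVP.

We take the differences one at a time. In electronic energy in the gas phase, the change from B3LYP-D3(BJ)/def2-SVP to M06-2X/def2-TZVP//B3LYP-D3(BJ)/def2-SVP raises the barrier, counted from the separated molecules, by 3.6 kcal/mol. Next, in electronic energy in the gas phase, the change from B3LYP-D3(BJ)/def2-SVP to ωB97X-D/6-311+G(d,p)//B3LYP-D3(BJ)/def2-SVP raises the barrier, counted from the separated molecules, by 2.7 kcal/mol. And in electronic energy in the gas phase, the change from B3LYP-D3(BJ)/def2-SVP to ωB97X-D/def2-TZVP//B3LYP-D3(BJ)/def2-SVP raises the barrier, counted from the separated molecules, by 4.3 kcal/mol.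

Last come the continuum solvents. Going from the gas phase to a conductor-like polarizable continuum model of acetonitrile at B3LYP-D3(BJ)/def2-SVP, in electronic energy, lowers the barrier, counted from the separated molecules, by 1.8 kcal/mol. Next, going from the gas phase to the SMD (solvation model based on density) continuum model of acetonitrile at B3LYP-D3(BJ)/def2-SVP, in electronic energy, lowers the barrier, counted from the separated molecules, by 2.9 kcal/mol. And going from the gas phase to the SMD (solvation model based on density) continuum model of toluene at B3LYP-D3(BJ)/def2-SVP, in electronic energy, lowers the barrier, counted from the separated molecules, by 2.2 kcal/mol.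

Where does the step lead? We note a reaction energy of -50.1 kcal/mol in electronic energy between the minima at the two ends of the path at B3LYP-D3(BJ)/def2-SVP in the gas phase. We add a reaction energy of -47.4 kcal/mol in electronic energy between the minima at the two ends of the path at ωB97M-V/def2-TZVP//B3LYP-D3(BJ)/def2-SVP in the gas phase. The separate molecules give a reaction energy of -51.3 kcal/mol in electronic energy between the separate, relaxed molecules of the two sides at ωB97M-V/def2-TZVP//B3LYP-D3(BJ)/def2-SVP in the gas phase.

The blind forecast of -32.0 kcal/mol for the reaction energy in electronic energy between the separate, relaxed molecules of the two sides at ωB97M-V/def2-TZVP//B3LYP-D3(BJ)/def2-SVP in the gas phase was 19.3 kcal/mol too high.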